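Which bonds change when these two molecules become one in `[CH2:7]=[O+:5][O-:4].COC(=O)[C:8](F)=[CH2:9]>>COC(=O)[C@@:8]1(F)[CH2:7][O:5][O:4][CH2:9]1`?

The step drawn here, read from left to right, is a 1,3-dipolar cycloaddition of a carbonyl oxide to an alkene.

Start with what sits at the carbons of the alkene, `[CH2:9]=[C:8](F)C(=O)OC`. C8 carries a fluorine and the methoxycarbonyl group, and C9, at the other end of the double bond, carries two hydrogens. Now the carbonyl oxide, `[CH2:7]=[O+:5][O-:4]`. C7 is a methylene end, joined by a double bond to the middle oxygen O5. As drawn, O5 has a formal positive charge and the terminal oxygen O4 a formal negative charge. These two molecules make up the left side.

The right side is one molecule, `COC(=O)[C:8]1(F)[CH2:7][O:5][O:4][CH2:9]1`. It is a five-membered ring of three carbons and two oxygens, and it has no formal charges. Its ring runs from C8 to C7, on through O5 and O4 to C9, and back to C8.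

Two bonds are new on the product side. C7-C8 forms, joining the methylene end of the carbonyl oxide to the carbon that bears the fluorine. O4-C9 forms, joining the terminal oxygen to the methylene end of the alkene. No bond of the left side is gone altogether. C7-O5 drops to a single bond. C8-C9 drops to a single bond as well. The fluorine and the methoxycarbonyl group now stand on a ring carbon, C8.

A reaction energy here is the product side's energy less the reactant side's, taken between the separate, relaxed molecules of the two sides; throughout this class two molecules become one; geometries, harmonic frequencies and energies are all computed at B3LYP-D3(BJ)/def2-SVP in the gas phase.

The electronic reaction energy of this step, -64.0 kcal/mol, becomes -59.2 kcal/mol with zero-point energy: the correction amounts to +4.8 kcal/mol.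

Every vibration keeps some energy even at absolute zero, its zero-point energy; one molecule made from two has more vibrations than the two had together.

Across all classes, over 22,029 computed steps in which two molecules become one (none larger than 28 non-hydrogen atoms), the corrections centre on a median of +4.5 kcal/mol, with four in five between +3.4 kcal/mol and +5.6 kcal/mol; a step of an unknown class can go by this: add 4.5 kcal/mol to its electronic reaction energy, give or take 1.1 kcal/mol. That margin comes from the classes counted, most of them cycloadditions, and holds less often outside them.

In this class by itself 241 steps are counted: a median correction of +5.1 kcal/mol, with four in five from +4.5 kcal/mol to +5.5 kcal/mol; this step lies inside that range.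

The class's rule gives a further step's reaction energy with zero-point energy as its electronic reaction energy plus 5.1 kcal/mol, give or take 0.6 kcal/mol (how far that range reaches from its median); what the margin covers is the correction's spread, not the error of a reaction energy.

On this step the coarser rule gives -59.5 kcal/mol against -59.2 kcal/mol computed: 0.3 kcal/mol apart, inside the coarser rule's margin of 1.1 kcal/mol.

By the class's median, -64.0 kcal/mol plus 5.1 kcal/mol, the estimate for this step is -58.9 kcal/mol: a gap of 0.3 kcal/mol to the computed -59.2 kcal/mol, inside the class's margin of 0.6 kcal/mol; the two estimates are equally close.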